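The forecaster saw the structures and the two bonds that change, and it saw no number of the calculation. The reaction as drawn is `c1c(OC)ccc(c1)-c1[nH]c2c(c1CC1CC1)ncc[n:6]2.[CH3:9][Br:8]>>n1cc[n+:6](c2c1c(c(-c1ccc(cc1)OC)[nH]2)CC1CC1)[CH3:9].[Br-:8]`. N6-C9 forms and C9-Br8 breaks. In the substrate N6 is a ring nitrogen, and the bromomethane supplies C9 and Br8. In the product N6 bears C9 and a formal positive charge, and Br8 is a bromide anion. What happens here is a displacement of halide from an alkyl halide by the ring nitrogen of a pyridine-type heteroarene.

The forecaster reasoned that the lone pair of N6 would attack C9 from the back, with N6, C9 and Br8 nearly in line. It reasoned that two neutral partners had to become a separated cation and anion, and it expected this charge separation to be costly. The forecaster judged that the second ring nitrogen would normally make N6 a weak nucleophile. It expected the adjacent pyrrole nitrogen to push electron density onto N6. The forecaster thought that the large ring system and the methoxyphenyl donor would spread the positive charge and lower the barrier. The forecaster thought that the neighbouring nitrogen-hydrogen group would bind the bromine before reaction, and it reasoned that losing this contact would add a little to the barrier. The forecaster reasoned that the costly charge separation would force the bromine to move well away from C9 before its release. It expected C9-Br8 to be stretched well beyond its usual length at the transition state, and it expected N6-C9 to be fairly short there.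

Both energies and geometries are those of OrbMol v2 (a neural network potential). Gas-phase electronic energy is meant, measured from the two partners' complex, if nothing else is said. The step has a barrier of 31.8 kcal/mol. The blind forecast of 26.0 kcal/mol for the barrier ended up 5.8 kcal/mol too low. The path was followed from one starting conformer.

The next question concerns the two changing bonds. GFN2-xTB gave the Wiberg bond orders and the charges. The substrate has given up charge at the transition state, and the bromomethane has taken up charge at the transition state. The calculation assigns a bond order of 0.38 for N6-C9 at the saddle and a bond order of 0.56 for C9-Br8.

The product shows N6-C9 of length 1.47 Å at the path's end, and the saddle point shows N6-C9 measuring 1.93 Å at the saddle point. The forecast of 2.00 Å for N6-C9 lay 0.07 Å too long. The reactants show C9-Br8 measuring 1.94 Å at the path's start, and the computed saddle point shows C9-Br8 of length 2.46 Å at the transition state. The forecast of 2.42 Å for C9-Br8 came out 0.04 Å too short. The potential was fitted to ωB97M-V/def2-TZVPD.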